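`C[CH:7]=[O:2].C#[C:8]/[C:1](C)=[N:9]\[H]`

Start with the groups. The aldehyde carbon C7 carries a methyl group and a hydrogen and is double-bonded to O2. On the partner, C1 carries a methyl group and an ethynyl group, joined through the alkyne carbon C8, and C1 is double-bonded to N9, which holds the hydrogen H9. The reaction as drawn is `C[CH:7]=[O:2].C#[C:8]/[C:1](C)=[N:9]\[H]>>C[C:1]#[N:9].C#[C:8][CH:7](C)[OH:2]`.

Reading across the arrow, the ethynyl group passes from C1 to C7 and H9 passes from N9 to O2. So C8-C7 forms and H9-O2 forms, while C1-C8 breaks and N9-H9 breaks. C7-O2 drops to a single bond, and C1 and N9 end up triple-bonded in the product `C[C:1]#[N:9]`. All of this happens in one step, and at its saddle point the reacting atoms form a ring of six atoms: C7, O2, H9, N9, C1 and C8.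

Anyone planning around this step has two questions. How high is the barrier? And how much does that number depend on the level chosen?

The saddle point and the minima on both sides were optimised at B3LYP-D3(BJ)/def2-SVP, and every other level here is a single point on those geometries. The level is B3LYP-D3(BJ)/def2-SVP in the gas phase and the energies are given in electronic energy, unless something else is named; a barrier is counted from the separated molecules. On those structures the calculation gives a 37.3 kcal/mol barrier in electronic energy above the separated molecules at B3LYP-D3(BJ)/def2-SVP in the gas phase. For the overall step it finds a reaction energy of -0.7 kcal/mol in electronic energy between the separate, relaxed molecules of the two sides at B3LYP-D3(BJ)/def2-SVP in the gas phase.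

The next level keeps the basis set and leaves off the dispersion term. What number comes out now? The single-point energies give a 42.7 kcal/mol barrier in electronic energy above the separated molecules at B3LYP/def2-SVP//B3LYP-D3(BJ)/def2-SVP in the gas phase. The overall step comes to a reaction energy of -0.9 kcal/mol in electronic energy between the separate, relaxed molecules of the two sides at B3LYP/def2-SVP//B3LYP-D3(BJ)/def2-SVP in the gas phase. Going from B3LYP-D3(BJ)/def2-SVP to B3LYP/def2-SVP//B3LYP-D3(BJ)/def2-SVP, in electronic energy in the gas phase, raises the barrier, counted from the separated molecules, by 5.4 kcal/mol.

The remaining level has another functional and another basis set. What does the same saddle point give there? Here the calculation arrives at a 45.4 kcal/mol barrier in electronic energy above the separated molecules at M06-2X/def2-TZVP//B3LYP-D3(BJ)/def2-SVP in the gas phase. The overall step stands at a reaction energy of -8.2 kcal/mol in electronic energy between the separate, relaxed molecules of the two sides at M06-2X/def2-TZVP//B3LYP-D3(BJ)/def2-SVP in the gas phase. Going from B3LYP-D3(BJ)/def2-SVP to M06-2X/def2-TZVP//B3LYP-D3(BJ)/def2-SVP, in electronic energy in the gas phase, raises the barrier, counted from the separated molecules, by 8.1 kcal/mol.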